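The question: what is the barrier of the step `C1CC[CH:5]=[N+:2]([O-:9])C1.c1cc(C[C:8]#[CH:7])co1>>c1cc(C[C:8]2=[CH:7][C@@H:5]3CCCC[N:2]3[O:9]2)co1`, and how does that number vary with the kind of energy and the level of theory?

The nitrogen of `[O-:9][N+:2]1=[CH:5]CCCC1` sits in a six-membered ring. In that molecule C5 carries one hydrogen and a double bond to N2, while N2 carries O9, with a positive formal charge on N2 and a negative one on O9. In `[CH:7]#[C:8]Cc1ccoc1`, C7 is the terminal carbon of the triple bond and still bears its hydrogen, while C8 bears a methylene group that links it to a furan ring. The bonds C5-C7 and O9-C8 form, C5-N2 drops to a single bond, and C7-C8 drops to a double bond. The product is `C1=C(Cc2ccoc2)ON2CCCC[C@@H]12`. As drawn, from left to right, this step is a 1,3-dipolar cycloaddition of a nitrone to an alkyne.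

The forecaster reasoned that the methylene group would insulate the furan ring from the triple bond and that the alkyne would stay unactivated. It reasoned that a nitrone locked in a ring should react somewhat more readily. The forecaster thought that distorting the linear triple bond would cost a little extra. The forecaster concluded that the missing activation would push the barrier upward. It also reasoned that the two new single bonds would make the step strongly exothermic and that the fused ring should cost little.

Numbers need a setting, and here it is this: the setting, unless another is named: electronic energy, ωB97M-V/def2-TZVP//B3LYP-D3(BJ)/def2-SVP, the gas phase, with a barrier measured from the separated molecules. The calculation finds an 8.1 kcal/mol barrier in electronic energy above the separated molecules at ωB97M-V/def2-TZVP//B3LYP-D3(BJ)/def2-SVP in the gas phase. On this first figure, the blind forecast of 17.0 kcal/mol for the barrier in electronic energy above the separated molecules at ωB97M-V/def2-TZVP//B3LYP-D3(BJ)/def2-SVP in the gas phase proved 8.9 kcal/mol too high.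

Zero-point energy is the vibrational energy that a molecule keeps even at absolute zero. With that term included, the saddle point stands at a 9.3 kcal/mol barrier in electronic energy with zero-point energy above the separated molecules at ωB97M-V/def2-TZVP//B3LYP-D3(BJ)/def2-SVP in the gas phase. Enthalpy brings an 8.8 kcal/mol barrier in enthalpy above the separated molecules at ωB97M-V/def2-TZVP//B3LYP-D3(BJ)/def2-SVP in the gas phase. Passing to free energy, the harmonic treatment yields a 22.4 kcal/mol barrier in free energy (harmonic, 1 atm) above the separated molecules at ωB97M-V/def2-TZVP//B3LYP-D3(BJ)/def2-SVP in the gas phase. The treatment of the low modes yields a 23.2 kcal/mol barrier in free energy (low modes after Grimme, 1 atm) above the separated molecules at ωB97M-V/def2-TZVP//B3LYP-D3(BJ)/def2-SVP in the gas phase. Moving to the other standard state, the harmonic figure reads as a 20.5 kcal/mol barrier in free energy (harmonic, 1 M) above the separated molecules at ωB97M-V/def2-TZVP//B3LYP-D3(BJ)/def2-SVP in the gas phase. Its low-mode partner is a 21.3 kcal/mol barrier in free energy (low modes after Grimme, 1 M) above the separated molecules at ωB97M-V/def2-TZVP//B3LYP-D3(BJ)/def2-SVP in the gas phase.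

The level of theory is the next thing to vary, on the same geometries. With the saddle point and the minima on both sides kept as optimised at B3LYP-D3(BJ)/def2-SVP, the barrier in electronic energy above the separated molecules in the gas phase comes to 2.6 kcal/mol at B3LYP-D3(BJ)/def2-SVP, 2.3 kcal/mol at B3LYP-D3(BJ)/6-31G(d), 10.6 kcal/mol at ωB97X-D/def2-TZVP and 8.1 kcal/mol at ωB97M-V/def2-TZVP. Taking the other levels in turn, with B3LYP-D3(BJ)/def2-SVP as the reference, B3LYP-D3(BJ)/6-31G(d)//B3LYP-D3(BJ)/def2-SVP moves the barrier, counted from the separated molecules, by no more than 0.3 kcal/mol, in electronic energy in the gas phase: the two values count as about the same. With B3LYP-D3(BJ)/def2-SVP as the reference, ωB97X-D/def2-TZVP//B3LYP-D3(BJ)/def2-SVP gives a barrier, counted from the separated molecules, that is 8.0 kcal/mol higher, in electronic energy in the gas phase.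

The step ends at the product. The separate molecules show a -52.7 kcal/mol reaction energy in electronic energy between the separate, relaxed molecules of the two sides at ωB97M-V/def2-TZVP//B3LYP-D3(BJ)/def2-SVP in the gas phase. The blind forecast of -35.0 kcal/mol for the reaction energy in electronic energy between the separate, relaxed molecules of the two sides at ωB97M-V/def2-TZVP//B3LYP-D3(BJ)/def2-SVP in the gas phase proved 17.7 kcal/mol too high. The path itself has a -42.1 kcal/mol reaction energy in electronic energy between the minima at the two ends of the path at ωB97M-V/def2-TZVP//B3LYP-D3(BJ)/def2-SVP in the gas phase. The geometry's own level has a -38.6 kcal/mol reaction energy in electronic energy between the minima at the two ends of the path at B3LYP-D3(BJ)/def2-SVP in the gas phase.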